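`CO[C:1](/[CH:9]=[CH:7]\[CH:3]=[CH2:6])=[CH2:2]`

One new bond has to be made, C6-C2, and no bond has to be broken outright; the rest of the job is moving double bonds around. Each of C1-C2, C7-C9 and C6-C3 drops to a single bond. Each of C9-C1 and C3-C7 rises to a double bond. That is the whole bond ledger for this step: one molecule goes in and one comes out, with no reagent and no second partner.

The starting material is `C=C/C=C\C(=C)OC`, an open chain of six carbons with three double bonds in a row, each separated from the next by one single bond. Walk along it with the labels, as in `CO[C:1](/[CH:9]=[CH:7]\[CH:3]=[CH2:6])=[CH2:2]`. C2 is a terminal methylene, double-bonded to C1. C1 is joined to C9, C9 is double-bonded to C7, C7 is joined to C3, and C3 is double-bonded to C6, the other terminal methylene. The double bond between C7 and C9 is drawn cis, with C1 and C3 on the same side of it.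

C1 is the one substituted carbon of the chain: it carries a methoxy group through oxygen and has no hydrogen. C9, C7 and C3 carry one hydrogen each. The methoxy group therefore sits right next to C2, one of the two carbons being joined.

The product is `CO[C:1]1=[CH:9][CH:7]=[CH:3][CH2:6][CH2:2]1`, a six-membered carbon ring with two double bonds and a methoxy group on the ring. Going round by labels, the ring runs C1, C9, C7, C3, C6, C2 and back to C1. C2 and C6 are now neighbouring ring methylene groups. The methoxy group has stayed on C1, directly beside the methylene C2. Nothing leaves and nothing is added.

A card of this reaction's class is counted over 39 reactions that we have computed ourselves, each with a path that joins its two ends; each is, as drawn, a 6 pi electrocyclic ring closure; all of them start from a 2-substituted hexatriene. Energies are electronic energies at ωB97M-V/def2-TZVP//B3LYP-D3(BJ)/def2-SVP in the gas phase; a barrier counts from the minimum at the reactant end of the path. The card's median barrier is 22.8 kcal/mol, and eight of ten of its barriers lie between 21.2 kcal/mol and 24.1 kcal/mol. The card's test on itself: each member is left out in turn and given the median of the others; the mean absolute error is 1.0 kcal/mol, and 90% of the estimates lie within two kcal/mol. Made without this reaction, the estimate is 22.9 kcal/mol. The barrier from the calculation itself is 22.3 kcal/mol. That lies inside the span of the card's middle eight tenths. The estimate missed by 0.6 kcal/mol, too high; that is about as large as the card's mean error of 1.0 kcal/mol. At the saddle point, for C6-C2 eight of ten of the card's reactions have 2.27 Å to 2.29 Å, the card estimates 2.28 Å, and the calculation gives 2.31 Å. The saddle point is early, judged by how far the bond changes have come.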